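The question: for `C[n:1]1[n:6][c:4](-c2c(F)c(F)c(F)c(F)c2F)[o:7][c:9]1=O>>C[N-:1][N+:6]#[C:4]c1c(F)c(F)c(F)c(F)c1F.O=[C:9]=[O:7]`, which bonds change, and how high is the barrier of this step?

The methyl group sits on N1 and the pentafluorophenyl group sits on C4. The ring of the reactant has five atoms, N1, N6, C4, O7 and C9, joined in that order and closed by the bond from C9 back to N1. C9 bears the carbonyl oxygen, and its two neighbours in the ring are N1 and O7. N6 bears no group at all and links N1 to C4, to which it is drawn with a double bond.

On the product side stand two molecules. One is carbon dioxide, built from C9, O7 and the carbonyl oxygen. The other is an open chain that runs from the methyl group through N1 and N6 to C4 and on to the pentafluorophenyl group, with a formal negative charge on N1 and a formal positive charge on N6.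

Two ring bonds link the atoms that leave to the atoms that stay: C4-O7 and N1-C9. Both break in the same step. C9-O7, a single bond in the ring, rises to a double bond in carbon dioxide. C4-N6, a double bond in the ring, is drawn as a triple bond in the open chain. N6-N1 is drawn as a single bond on both sides. The methyl group and the pentafluorophenyl group stay on N1 and C4 throughout. That settles the bonds, and the height of the barrier is the next thing to ask about.

Each number in a solvent rests on single points at the gas-phase geometries, in electronic energy at B3LYP-D3(BJ)/def2-SVP, and is set against the gas phase; the barrier is counted from the minimum at the reactant end of the path; up to 0.5 kcal/mol counts as about the same. For this step the calculation gives a barrier of 52.8 kcal/mol in the gas phase. In acetonitrile the conductor-like model lowers the barrier by 2.8 kcal/mol and SMD lowers it by 2.1 kcal/mol. In toluene the conductor-like model lowers the barrier by 1.4 kcal/mol and SMD lowers it by 1.0 kcal/mol. Of the two solvents in the conductor-like model, acetonitrile gives the lower barrier, by 1.4 kcal/mol. By charge is meant the IAO charge. The labelled atoms are the ring atoms N1, N6, C4, O7 and C9 as drawn: at them C4-O7 and N1-C9 break, C9-O7 rises to a double bond, C4-N6 is drawn triple in the product, and the computed bond order of N6-N1 changes too, though it is drawn single on both sides. At the transition state the labelled atoms bear about as much charge, signs aside, as at the reactant end of the path. Of every 100 steps computed alike whose labelled atoms bear about as much charge, signs aside, at the transition state, acetonitrile in the conductor-like model lowers the barrier in 46, leaves it about the same in 36 and raises it in 18: this step is one of the 46 with the lower barrier; in SMD acetonitrile lowers this step's barrier.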